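Question: for the step drawn here, what is its barrier in two kinds of calculation, where does it stand among the steps of its class, and what is to be allowed for on a next step of that class?

In `C[O:4][CH2:3][NH:2][C:8]#N` the methylene carbon C3 stands between two heteroatoms, the oxygen O4 and the nitrogen N2. O4 carries a methyl group, N2 carries one hydrogen, and C8, bonded to N2, is the carbon of a cyano group. The step as drawn is `C[O:4][CH2:3][NH:2][C:8]#N>>[NH:2]=[CH2:3].C[O:4][C:8]#N`. What is called its class here: steps of two public data sets, computed anew, whose bonds form, break and change in order between the same elements and in the same pattern as this one's.

The reactant is an open chain, and its reacting atoms run O4, C3, N2, C8, so O4 and C8 stand at the two ends of that run, with no bond between them in the reactant. No atom is drawn with a formal charge in any of the three species. The one molecule gives two, methanimine `[CH2:3]=[NH:2]` and methyl cyanate `C[O:4][C:8]#N`. Two bonds break: N2-C8, which takes the cyano group off the nitrogen, and C3-O4, which takes the methoxy group off the methylene carbon. New in the products are the O4-C8 bond, which puts the methoxy group on the cyano carbon, and the double bond between C3 and N2, so that C3 now bears two hydrogens and N2 one hydrogen. The methyl group on O4 and the triple bond of the cyano group are drawn alike on both sides, and no hydrogen changes its atom. At the saddle point the reacting atoms N2, C3, O4 and C8 form a ring of four atoms.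

Both barriers are electronic energies in the gas phase, counted from the minimum at the reactant end of the path, on geometries from B3LYP-D3(BJ)/def2-SVP. From M06-2X/def2-TZVP to ωB97M-V/def2-TZVP this step's barrier goes from 82.1 kcal/mol to 77.9 kcal/mol: by -4.2 kcal/mol. In its class, 143 steps computed alike, the same change comes to -3.2 kcal/mol in the median and to between -3.8 kcal/mol and -2.0 kcal/mol in eight of ten: this step lies under the lower end of that span. Add the class's median to a barrier at M06-2X/def2-TZVP: in eight of ten or more of these steps the sum lay within 1.2 kcal/mol of the barrier at ωB97M-V/def2-TZVP; on a next step of the class allow for as much. This step's own sum, 78.9 kcal/mol, misses its barrier at ωB97M-V/def2-TZVP by 1.0 kcal/mol: within the allowance; the allowance is the longer of the span's two sides, so a step beyond the span's nearer end can still lie within the allowance; without the median added the miss is 4.2 kcal/mol; this step is itself among the 143 steps counted.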